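`[CH2:3]=[N+:1]=[N-:6].FC(F)[C:2]#[CH:7]>>FC(F)[C:2]1=[CH:7][N:6]=[N:1][CH2:3]1`

`CC(C)(C)[CH:3]=[N+:1]=[N-:6].FC(F)[C:2]#[CH:7]>>CC(C)(C)[C@H:3]1[N:1]=[N:6][CH:7]=[C:2]1C(F)F`

Read from left to right, both reactions drawn here are of one class: each is a 1,3-dipolar cycloaddition of a diazo compound to an alkyne.

A single substituent separates the two reactions: on C3, the diazo carbon, the hydrogen member carries a hydrogen where the tert-butyl member carries a tert-butyl group. The diazo compound of the hydrogen member is diazomethane, whose C3 holds two hydrogens; in the tert-butyl member, C3 holds one hydrogen and the tert-butyl group. Each diazo compound has a chain of three atoms, C3, N1 and N6, with a formal positive charge on N1 and a formal negative charge on N6. The partner in both members is the same terminal alkyne: C2 bears a difluoromethyl group, C7 bears a hydrogen, and a triple bond joins them. In both members two bonds form, C3-C2 and N6-C7, and no bond breaks. C3-N1 drops to a single bond, and C2-C7 drops to a double bond. The varied group therefore sits directly on an atom that gains a bond. Each product is a neutral five-membered ring running through C3, C2, C7, N6 and N1, with a double bond joining N1 and N6. In the product of the tert-butyl member, C3 is a stereocentre, drawn in one configuration.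

Gaps of 1.0 kcal/mol or less are left uncalled; one set of geometries, from B3LYP-D3(BJ)/def2-SVP, serves both levels; every barrier below is an electronic energy in the gas phase; the two barriers have the same kind of zero: the separated molecules.

The hydrogen member's barrier stands at 7.1 kcal/mol and the tert-butyl member's at 3.7 kcal/mol at B3LYP-D3(BJ)/def2-SVP; the gap is 3.4 kcal/mol, and the lower barrier is the tert-butyl member's.

The barriers at ωB97M-V/def2-TZVP are 10.7 kcal/mol for the hydrogen member and 9.1 kcal/mol for the tert-butyl member; the gap is 1.6 kcal/mol, and the lower barrier is the tert-butyl member's.

Set against B3LYP-D3(BJ)/def2-SVP, ωB97M-V/def2-TZVP moves the hydrogen member's barrier by +3.6 kcal/mol and the tert-butyl member's by +5.4 kcal/mol; with its sign, as the tert-butyl member's barrier less the hydrogen member's, the gap reads -3.4 kcal/mol and then -1.6 kcal/mol: a move of 1.8 kcal/mol.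

Over 327 counted pairs, made of 313 reactions of this class, a single barrier moves by a median of 3.5 kcal/mol, the gap of a pair by a median of 0.4 kcal/mol, signs left aside; eight of ten gaps stay within 1.1 kcal/mol; the order that is called at B3LYP-D3(BJ)/def2-SVP, in 226 pairs, stands at ωB97M-V/def2-TZVP in 209, is turned round in 4 and is too close to call in 13; this pair is among those counted.

When a further pair of the class is taken up, what the gap is at B3LYP-D3(BJ)/def2-SVP serves as the estimate at ωB97M-V/def2-TZVP, and eight of ten stay within 1.1 kcal/mol of that; a single barrier is another matter: its median move, 3.5 kcal/mol, is at least twice the gap's, 0.4 kcal/mol; how true either level is lies outside these numbers.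

For this pair the gap's move is 1.8 kcal/mol: beyond the 1.1 kcal/mol that covers eight cases of ten; and the order stands: the lower barrier is the tert-butyl member's at B3LYP-D3(BJ)/def2-SVP and at ωB97M-V/def2-TZVP.

How often such an estimate holds was counted on some computed cases of the class; for further cases it may hold less often.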